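The bonds to be made and broken are named by the atom labels of the drawing: `C=C[C:6]([CH:2]=[CH2:1])=[O:8].C[C:5]1=[CH:9]C1>>C=C[C:6]1=[CH:2][CH2:1][C@@H:9]2C[C@:5]2(C)[O:8]1`. As drawn, from left to right, this step is a hetero-Diels-Alder reaction of a heterodiene with an alkene. C1-C9 and O8-C5 are the two new bonds on the product side. The heterodiene is `C=C[C:6](=[O:8])[CH:2]=[CH2:1]`, a ketone whose carbonyl carbon C6 carries two vinyl groups; its reacting chain runs through O8, C6, C2 and C1, with C1 a methylene end, and the second vinyl group is a substituent on C6. The alkene is `C[C:5]1=[CH:9]C1`, a cyclopropene whose ring double bond joins C5 and C9. C5 bears a methyl group, C9 bears one hydrogen, and a methylene group bonded to both completes the three-membered ring. The product, `C=C[C:6]1=[CH:2][CH2:1][C@@H:9]2C[C@:5]2(C)[O:8]1`, is a single bicyclic molecule: a ring of six atoms, O8, C6, C2, C1, C9 and C5, shares its C9-C5 edge with the three-membered ring. C6-O8 drops to a single bond, C1-C2 drops to a single bond and C9-C5 drops to a single bond, while C2-C6 rises to a double bond. No pair of atoms bonded on the reactant side comes apart. C5 now bears the ring oxygen O8 beside its methyl group, and C5 and C9 are drawn as stereocentres of defined configuration. A reaction energy is the difference between the separate, relaxed molecules of the two sides; one set of geometries, optimised at B3LYP-D3(BJ)/def2-SVP, serves both levels; the comparison is of electronic energies in the gas phase. For this step the calculation gives a reaction energy of -50.4 kcal/mol at B3LYP/def2-SVP and of -57.2 kcal/mol at B3LYP-D3(BJ)/def2-SVP: the reaction energy shifts by -6.8 kcal/mol. Among the 174 steps counted for this class, the shift has a median of -6.8 kcal/mol, eight of ten from -8.8 kcal/mol to -5.6 kcal/mol; among those counted, this step lies inside that span. As to a further step of the class, take 6.8 kcal/mol off the value at B3LYP/def2-SVP, and the result estimates that step's reaction energy at B3LYP-D3(BJ)/def2-SVP, usually to within 2.0 kcal/mol, as far as that span reaches from the median; that margin is on the change of level alone. On this step -50.4 kcal/mol less 6.8 kcal/mol gives -57.2 kcal/mol, which is the value computed at B3LYP-D3(BJ)/def2-SVP to the tenth.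

How often such an estimate holds was counted on some computed cases of the class; for further cases it may hold less often.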